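What does a reader see first in `C[CH:2](N)[NH:7][CH:9](C)[CH:3](C)O>>C/[C:2](N)=[NH+:7]\[CH-:9]C.C[CH2:3]O`? The forecaster thought of a hydrogen handed along a short chain while a carbon-carbon bond gives out. Read off the drawing, the reactant `C[CH:2](N)[NH:7][CH:9](C)[CH:3](C)O` gives two products, `C[CH-:9]/[NH+:7]=[C:2](\C)N` and `C[CH2:3]O`. C2-H2 breaks, C3-C9 breaks, and C3-H2 forms. The reacting atoms H2, C2, N7, C9 and C3 make a ring of five at the transition state.

What has to be known to place the saddle point between the two sides? The forecaster reasoned that the product with the formal charges would be high in energy in the gas phase. It reasoned that a carbon bearing the negative charge next to only a methyl group should be badly off, and that the neighbouring iminium unit would be its only relief. The forecaster argued that the amino group should share the positive charge between two nitrogens, and that this would help the product side. Because the products should stand above the reactant, the forecaster concluded that the transition state would be late. It therefore expected the carbon-carbon distance to be long and the new bond to hydrogen to be only a little stretched. The forecaster judged that the ring of five would raise the barrier, and that the barrier should be large.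

Which distances does the saddle point show? The calculation gives C3-H2 at 1.51 Å and C3-C9 at 2.73 Å and C2-H2 at 1.30 Å at the transition state. Distances alone do not say how much of each bond remains, and a convention is needed before asking: the charges are IAO charges and the bond orders are of Wiberg's kind, in the IAO basis, at B3LYP-D3(BJ)/def2-SVP on the data set's geometries. On the bond between the two carbons, C3-C9 has made 69% of its change in bond order at the transition state. On the two bonds to the hydrogen: C3-H2 has made 42% of its change in bond order, and C2-H2 has made 41% of its change in bond order. Between the two breaking bonds, at the transition state, C2-H2 is less advanced than C3-C9. For the step as a whole, on average the three forming and breaking bonds stand at 51% of their change in bond order at the transition state. The calculation also gives a synchronicity of 0.82 at the transition state. What of the bond to nitrogen that is drawn double in the product? The calculation gives a bond order of 1.05 for C2-N7 at the transition state.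

How high does all this stand? A convention comes before any energy: energies are given in electronic energy at B3LYP-D3/TZVP in the gas phase, unless something else is named, and a barrier is counted from the reactant as the data set optimised it on its own. The RGD1 data set reports no path followed from this saddle point at a DFT level; it assigned the saddle point to this reaction with a trained classifier; the energies, at B3LYP-D3/TZVP, are the set's own, and the bond orders and charges are ours, at B3LYP-D3(BJ)/def2-SVP on the set's geometries. For the climb the calculation gives a 77.8 kcal/mol barrier in electronic energy at B3LYP-D3/TZVP in the gas phase (above the reactant as the data set optimised it on its own). How do the two sides compare? The calculation gives a reaction energy in electronic energy at B3LYP-D3/TZVP in the gas phase (between the molecules of the two sides, each as the data set optimised it on its own) that comes to 47.1 kcal/mol. For the way back the calculation gives a 30.7 kcal/mol reverse barrier in electronic energy at B3LYP-D3/TZVP in the gas phase (above the separate products, each as the data set optimised it on its own).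

Now the verdicts, item by item. On the place of the saddle point: the blind forecast that the transition state would be late does not hold: this is a central transition state. On the new bond to hydrogen: the blind forecast of 1.35 Å for C3-H2 at the transition state was 0.16 Å too short. On the carbon-carbon distance: the forecast of 2.20 Å for C3-C9 was 0.53 Å too short. On the height: the blind forecast of 55.0 kcal/mol for the barrier in electronic energy at B3LYP-D3/TZVP in the gas phase (above the reactant as the data set optimised it on its own) was 22.8 kcal/mol too low.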